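How high is the barrier for this pair of molecules, and what does the step do to them?

Take the reaction as drawn, `C[C:7](C)=[S+:8][O-:3].COC(C[C:1]#[CH:4])OC>>COC(C[C:1]1=[CH:4][C:7](C)(C)[S:8][O:3]1)OC`, and read the groups around the labelled atoms. The smaller molecule is a chain of three labelled atoms: C7, S8 and O3. C7 carries two methyl groups and no hydrogen, and a double bond joins it to S8. S8 bears a formal plus charge, and O3, at the end of the chain, bears a formal minus charge.

The other molecule has a carbon-carbon triple bond between C1 and C4. C4 stands at the end of the molecule and carries one hydrogen. C1 carries a methylene group, and that methylene is joined to a carbon with two methoxy groups and one hydrogen. No atom of this side chain is labelled, and it appears unchanged in the product.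

Now read the product. It has a ring of five atoms: going round, C1, C4, C7, S8 and O3, with O3 joined back to C1. The pairing can be read straight from that ring. The carbon end of the three-atom chain goes to the carbon with the hydrogen, and the oxygen end goes to the carbon with the side chain. So C7-C4 forms and O3-C1 forms, two new bonds in the same step. C7-S8 drops to a single bond, and C7 now has four single bonds: to its two methyl groups, to C4 and to S8. C4-C1, triple in the reactant, is drawn double in the ring, with the hydrogen still on C4 and the side chain still on C1. S8 still stands between C7 and O3, and the drawn product has no formal charges.

Each number in a solvent rests on single points at the gas-phase geometries, in electronic energy at B3LYP-D3(BJ)/def2-SVP, and is set against the gas phase; the barrier is counted from the complex of the two partners; up to 0.5 kcal/mol counts as about the same. The saddle point of this step has its reacting atoms, C1, C4, C7, S8 and O3, in a ring of five atoms. For this step the calculation finds a barrier of 20.5 kcal/mol in the gas phase. In acetonitrile the conductor-like model raises the barrier by 1.2 kcal/mol and SMD raises it by 1.0 kcal/mol. In toluene the conductor-like model raises the barrier by 0.7 kcal/mol and SMD raises it by 0.4 kcal/mol: the second counts as about the same as in the gas phase. Between the two solvents in the conductor-like model the barrier differs by 0.5 kcal/mol, which counts as about the same. By charge is meant the IAO charge. The labelled atoms are C7, S8 and O3 of the three-atom chain and C1 and C4 of the triple bond; at them C7-C4 and O3-C1 form, C7-S8 drops to a single bond, and C4-C1 is drawn double in the product. At the transition state the labelled atoms bear 0.32 e less charge, signs aside, than at the reactant end of the path. Of every 100 steps computed alike whose labelled atoms bear over 0.10 e less charge, signs aside, at the transition state, acetonitrile in the conductor-like model lowers the barrier in 31, leaves it about the same in 35 and raises it in 34: this step is one of the 34 with the higher barrier; in SMD acetonitrile raises this step's barrier. Oxidised sulfur needs a larger basis than def2-SVP. On the same geometries the more reliable ωB97M-V/def2-TZVP gives this step a gas-phase barrier of 27.7 kcal/mol.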